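`F[C@:5]1(CC2CC2)[N:7]=[N:9]1`

Which bonds among C5, N7 and N9 have to be made and broken can be read from `F[C@:5]1(CC2CC2)[N:7]=[N:9]1>>F[C:5]CC1CC1.[N:7]#[N:9]`. As drawn, from left to right, this step is a loss of dinitrogen from a diazirine to a carbene. The reactant contains a three-membered ring. Its atoms are C5, N7 and N9, with N7 and N9 joined by a double bond and each of them bonded to C5. C5 carries two further substituents: a fluorine atom and a cyclopropylmethyl group, whose methylene carbon links C5 to a cyclopropane ring. C5-N7 and C5-N9 both break, and no new bond is drawn. N7 and N9 leave as dinitrogen, in which N7-N9 is drawn as a triple bond. In the carbene, C5 has two bonds, one to fluorine and one to the methylene carbon, and it is neutral as drawn. Every barrier is taken from the reactant at its lowest located minimum; barriers are told in electronic energy, at B3LYP-D3(BJ)/def2-SVP; no structure was relaxed in a solvent model: each such model acts on the gas-phase geometries as they are. This step's barrier is 37.2 kcal/mol in a conductor-like polarizable continuum model of acetonitrile and 38.1 kcal/mol in the SMD (solvation model based on density) continuum model of acetonitrile: the change of model shifts the barrier by +0.9 kcal/mol. Across the 105 steps counted in this class, the median of the shifts is +0.6 kcal/mol, and +0.1 kcal/mol to +1.0 kcal/mol is the span of eight in ten; this step is one of the counted; it lies within that span. When a further step of the class is taken up, the barrier in the SMD model of acetonitrile is estimated as the one in the conductor-like model of acetonitrile plus 0.6 kcal/mol; the margin that goes with the estimate is 0.5 kcal/mol (so far does the span reach from its median); the margin is as wide as the shift scatters in the class and says nothing of a model's accuracy; the margin of this class is larger than half of its median shift (0.5 kcal/mol against 0.6 kcal/mol): in eight of ten counted steps the barrier shifts the same way, by +0.1 kcal/mol at one end and +1.0 kcal/mol at the other. With this step's own numbers the rule reads 37.2 kcal/mol plus 0.6 kcal/mol, or 37.8 kcal/mol, beside 38.1 kcal/mol computed in the SMD model of acetonitrile, and that leaves 0.3 kcal/mol, inside the margin; the barrier in the conductor-like model of acetonitrile, left as it is, lies 0.9 kcal/mol from the value computed in the SMD model of acetonitrile.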